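How high is the barrier of this step, and what does "the barrier" refer to when one saddle point can be quoted as several numbers?

Look first at the step as drawn, `C/[CH:6]=[CH:2]/[CH:1]=[CH2:7].CC[C:3]#[C:9]C(C)=O>>CC[C:3]1=[C:9](C(C)=O)[CH2:7][CH:1]=[CH:2][C@H:6]1C`. C6 carries a methyl group, C7 is a methylene end with no substituent, C3 carries an ethyl group and C9 carries an acetyl group. Two bonds form, C7-C9 and C6-C3. The product holds a ring of six atoms. C1-C2 rises to a double bond. C7-C1 drops to a single bond, and C2-C6 drops to a single bond. C9-C3 is drawn triple on the left and double on the right.

The step drawn here, read from left to right, is a Diels-Alder reaction with an alkyne as the dienophile.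

Turning an acyl group about its bond to the alkyne carbon can give more than one saddle point, and only one of them is given here, so its barrier is not shown to be the lowest; in a check of twelve reactions of ester and ketone alkynes (b3lyp-d3bj with def2-svp, three starts each, one group turned) two or three were found, the next about as high as the lowest on ten.

What would one expect from the structures alone? The forecaster reasoned that the acetyl group on C9 was a weaker activator than a second carbonyl or an ester (a mistake as to the ester, since a ketone activates a dienophile more than an ester does), and that the ethyl group on C3 added little activation. The barrier should then sit above that of a strongly activated case and below that of a bare alkyne. The forecaster argued that two pi bonds were traded for two sigma bonds, and that alkyne additions of this kind would release substantially more energy than alkene ones. The forecaster concluded that the step would be strongly exothermic.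

Now to the calculation. Unless the sentence names something else, read every energy as electronic energy at ωB97M-V/def2-TZVP on geometries from B3LYP-D3(BJ)/def2-SVP in the gas phase and every barrier as measured from the separated molecules. In the calculation, this step has a 21.2 kcal/mol barrier in electronic energy above the separated molecules at ωB97M-V/def2-TZVP//B3LYP-D3(BJ)/def2-SVP in the gas phase. The blind forecast of 22.0 kcal/mol for the barrier in electronic energy above the separated molecules at ωB97M-V/def2-TZVP//B3LYP-D3(BJ)/def2-SVP in the gas phase turned out 0.8 kcal/mol too high, which counts as a hit.

Start from that bare electronic energy and change one thing at a time. Zero-point energy is the vibrational energy that a molecule keeps even in its lowest state. With that term included, the step has a 22.7 kcal/mol barrier in electronic energy with zero-point energy above the separated molecules at ωB97M-V/def2-TZVP//B3LYP-D3(BJ)/def2-SVP in the gas phase. At B3LYP-D3(BJ)/def2-SVP in the gas phase, electronic energy with zero-point energy in place of electronic energy raises the barrier, counted from the separated molecules, by 1.5 kcal/mol.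

Enthalpy is the next kind of energy. The step then shows a 22.0 kcal/mol barrier in enthalpy above the separated molecules at ωB97M-V/def2-TZVP//B3LYP-D3(BJ)/def2-SVP in the gas phase. At B3LYP-D3(BJ)/def2-SVP in the gas phase, enthalpy in place of electronic energy moves the barrier, counted from the separated molecules, by 0.8 kcal/mol: the two values count as about the same.

Free energy comes after that, and it has two switches of its own, one for the low modes and one for the standard state. The plain version gives a 36.4 kcal/mol barrier in free energy (harmonic, 1 atm) above the separated molecules at ωB97M-V/def2-TZVP//B3LYP-D3(BJ)/def2-SVP in the gas phase. Switching the low modes gives a 36.7 kcal/mol barrier in free energy (low modes after Grimme, 1 atm) above the separated molecules at ωB97M-V/def2-TZVP//B3LYP-D3(BJ)/def2-SVP in the gas phase. Switching the standard state gives a 34.5 kcal/mol barrier in free energy (harmonic, 1 M) above the separated molecules at ωB97M-V/def2-TZVP//B3LYP-D3(BJ)/def2-SVP in the gas phase. With both switched, the step has a 34.8 kcal/mol barrier in free energy (low modes after Grimme, 1 M) above the separated molecules at ωB97M-V/def2-TZVP//B3LYP-D3(BJ)/def2-SVP in the gas phase. At B3LYP-D3(BJ)/def2-SVP in the gas phase, free energy (low modes after Grimme, 1 M) in place of electronic energy raises the barrier, counted from the separated molecules, by 13.6 kcal/mol.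

Now keep the kind of energy and the geometries, and change only the method. One set of structures, the saddle point and the minima on both sides as optimised at B3LYP-D3(BJ)/def2-SVP, gives a barrier in electronic energy above the separated molecules in the gas phase of 15.6 kcal/mol at B3LYP-D3(BJ)/def2-SVP, 18.4 kcal/mol at B3LYP-D3(BJ)/def2-TZVP, 20.9 kcal/mol at M06-2X/def2-TZVP, 22.5 kcal/mol at ωB97X-D/def2-TZVP and 21.2 kcal/mol at ωB97M-V/def2-TZVP. Each of these can also be read as a shift. With B3LYP-D3(BJ)/def2-SVP as the reference, B3LYP-D3(BJ)/def2-TZVP//B3LYP-D3(BJ)/def2-SVP gives a barrier, counted from the separated molecules, that is 2.8 kcal/mol higher, in electronic energy in the gas phase. With B3LYP-D3(BJ)/def2-SVP as the reference, M06-2X/def2-TZVP//B3LYP-D3(BJ)/def2-SVP gives a barrier, counted from the separated molecules, that is 5.3 kcal/mol higher, in electronic energy in the gas phase. With B3LYP-D3(BJ)/def2-SVP as the reference, ωB97X-D/def2-TZVP//B3LYP-D3(BJ)/def2-SVP gives a barrier, counted from the separated molecules, that is 6.9 kcal/mol higher, in electronic energy in the gas phase.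

The medium changes last, with two continuum models for each of two solvents. At B3LYP-D3(BJ)/def2-SVP, in electronic energy, a conductor-like polarizable continuum model of acetonitrile in place of the gas phase moves the barrier, counted from the separated molecules, by 0.6 kcal/mol: the two values count as about the same. At B3LYP-D3(BJ)/def2-SVP, in electronic energy, the SMD (solvation model based on density) continuum model of acetonitrile in place of the gas phase raises the barrier, counted from the separated molecules, by 1.2 kcal/mol. The second solvent gets the same two models. At B3LYP-D3(BJ)/def2-SVP, in electronic energy, a conductor-like polarizable continuum model of toluene in place of the gas phase moves the barrier, counted from the separated molecules, by 0.3 kcal/mol: the two values count as about the same. At B3LYP-D3(BJ)/def2-SVP, in electronic energy, the SMD (solvation model based on density) continuum model of toluene in place of the gas phase raises the barrier, counted from the separated molecules, by 1.4 kcal/mol.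

That leaves the question of where the step leads. The path ends with a -53.7 kcal/mol reaction energy in electronic energy between the minima at the two ends of the path at ωB97M-V/def2-TZVP//B3LYP-D3(BJ)/def2-SVP in the gas phase. The geometry's own level shows a -52.6 kcal/mol reaction energy in electronic energy between the minima at the two ends of the path at B3LYP-D3(BJ)/def2-SVP in the gas phase. The two sides have a -58.7 kcal/mol reaction energy in electronic energy between the separate, relaxed molecules of the two sides at ωB97M-V/def2-TZVP//B3LYP-D3(BJ)/def2-SVP in the gas phase. The blind forecast of -46.0 kcal/mol for the reaction energy in electronic energy between the separate, relaxed molecules of the two sides at ωB97M-V/def2-TZVP//B3LYP-D3(BJ)/def2-SVP in the gas phase turned out 12.7 kcal/mol too high.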